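Start with what sits on the reacting atoms in `C[B:8](C)[CH2:6][C:7](C(F)F)=[O:1]>>C[B:8](C)[O:1][C:7](C(F)F)=[CH2:6]`. On the left, B8 carries two methyl groups and C6, and those three carbons are the only atoms bonded to it. C6 is a methylene carbon: it has two hydrogens, with B8 on one side and C7 on the other. C7 is the carbonyl carbon. It is double-bonded to O1, and its third neighbour is the difluoromethyl group, a carbon bearing one hydrogen and two fluorine atoms. O1 has C7 as its one neighbour. Read from the carbonyl carbon outward, the molecule has a dimethylboryl group on the methylene carbon to one side and two fluorine atoms on the carbon to the other side. No fluorine stands on a reacting atom, and neither does any hydrogen on the difluoromethyl carbon.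

As drawn, from left to right, this step is a 1,3-shift of boron from carbon to oxygen in an alpha-boryl ketone.

Now trace the bonds, atom by atom. B8-O1 forms, so the boron ends up on the oxygen of the former carbonyl group. B8-C6 breaks, so C6 keeps its two hydrogens and C7 as its remaining neighbours. C6-C7 rises to a double bond, which gives the molecule a terminal methylene end. C7-O1 drops to a single bond, so O1 now links C7 to B8. That makes one bond formed, one bond broken and two bonds changing their order, all among the four labelled atoms.

The two methyl groups stay on B8 from left to right, and the difluoromethyl group stays on C7. One molecule goes in and one comes out, with the same atoms on both sides. The product, `C=C(OB(C)C)C(F)F`, has a carbon-carbon double bond where the reactant had a carbon-oxygen double bond, and its boron is bonded to two carbons and one oxygen. The boron has three neighbours on each side of the arrow, and one of the three is exchanged.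

How high is the path between these two structures, and how far have B8-O1 and B8-C6 come at its saddle point?

Counted from the minimum at the reactant end of the path, the energies are electronic, at B3LYP-D3(BJ)/def2-SVP in the gas phase; how far a bond has come is measured by the share made of its change in Wiberg bond order from end to end of the path. 16.0 kcal/mol is the barrier, -18.8 kcal/mol the reaction energy. The saddle point has B8-O1 at 1.62 Å (bond order 0.65) and B8-C6 at 1.84 Å (bond order 0.59). At the saddle point the two forming and breaking bonds have come 46% of their way on the mean; its class, 64 steps computed alike, has a median of 52%, with eight of ten from 49% to 54%: this step lies under the lower end of that span. These steps split at their median reaction energy, -14.2 kcal/mol: the more downhill half has its saddle points at a median of 51%, the other half at 52%: within a point of each other: in this class the two halves do not part; this step is of the more downhill half. Its class beside two others computed alike, in the order of their median reaction energies; each gives that median and the median of how far the bonds have come at the saddle points: 127 steps of the kind a 1,3-dipolar cycloaddition of an azomethine ylide to an alkyne: -67.6 kcal/mol, 21%; this step's own class, 64 steps: -14.2 kcal/mol, 52%; 55 steps of the kind a [3,3]-sigmatropic shift of an allylic azide (Winstein rearrangement): +3.5 kcal/mol, 52%. In 52 of every 100 steps of this step's class the bond that stands in B8-O1's place is further along at the saddle point than the one in B8-C6's, in 0 the other way round; in 48 the two are level or no call can be made; in this step B8-O1 is the further along. On a next step of this step's class allow for 3 points to either side of the class's median: eight of ten or more of its steps lie within that.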